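`CNC(=O)[C@H:5]([CH:4]=[CH2:7])[O:6][C:8](N(C)C)=[CH2:9]`

Let us begin with the ring of six reacting atoms at the saddle point: C5, C4, C7, C9, C8 and O6. We write the reaction as drawn on the board: `CNC(=O)[C@H:5]([CH:4]=[CH2:7])[O:6][C:8](N(C)C)=[CH2:9]>>CNC(=O)/[CH:5]=[CH:4]/[CH2:7][CH2:9][C:8](N(C)C)=[O:6]`. As drawn, from left to right, this step is a Claisen-type [3,3]-sigmatropic rearrangement of an allyl vinyl or allyl aryl ether, sulfide or amine. In the reactant, O6 links C5 to C8. C5 carries the non-reacting carbonyl group and is bonded to C4, and C4 is double-bonded to C7. C8 carries the dimethylamino group and is double-bonded to C9. Now we read off the changes: C9-C7 forms and O6-C5 breaks. C8-O6 rises to a double bond, and so does C5-C4. C9-C8 drops to a single bond, and so does C4-C7.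

We optimise the saddle point and the minima on both sides at B3LYP-D3(BJ)/def2-SVP, and each further level is a single point on those geometries. At the saddle point, the calculation finds the six atoms in a boat. How high is the barrier at each level? What reaction energy comes with each? And how far does each barrier stand from the one at the geometry's own level?

Here the level is B3LYP-D3(BJ)/def2-SVP in the gas phase, energies are told in electronic energy and a barrier is measured from the reactant at its lowest located minimum, save where something else is named. We start the column with a barrier of 18.9 kcal/mol at B3LYP-D3(BJ)/def2-SVP in the gas phase, in electronic energy, above the reactant at its lowest located minimum. The next line carries a barrier of 26.4 kcal/mol at M06-2X/6-31G(d)//B3LYP-D3(BJ)/def2-SVP in the gas phase, in electronic energy, above the reactant at its lowest located minimum. Beneath it we write a barrier of 26.6 kcal/mol at M06-2X/6-311+G(d,p)//B3LYP-D3(BJ)/def2-SVP in the gas phase, in electronic energy, above the reactant at its lowest located minimum. Then we change the method's name and note a barrier of 22.3 kcal/mol at PBE0-D3(BJ)/def2-SVP//B3LYP-D3(BJ)/def2-SVP in the gas phase, in electronic energy, above the reactant at its lowest located minimum. The column closes with a barrier of 22.4 kcal/mol at PBE0-D3(BJ)/def2-TZVP//B3LYP-D3(BJ)/def2-SVP in the gas phase, in electronic energy, above the reactant at its lowest located minimum.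

Now the reaction energies, in a second column. It opens with a reaction energy of -36.7 kcal/mol at B3LYP-D3(BJ)/def2-SVP in the gas phase, in electronic energy, between the reactant and the product, each at its lowest located minimum. The next line carries a reaction energy of -35.3 kcal/mol at M06-2X/6-31G(d)//B3LYP-D3(BJ)/def2-SVP in the gas phase, in electronic energy, between the reactant and the product, each at its lowest located minimum. Beneath it we write a reaction energy of -34.1 kcal/mol at M06-2X/6-311+G(d,p)//B3LYP-D3(BJ)/def2-SVP in the gas phase, in electronic energy, between the reactant and the product, each at its lowest located minimum. Then we note a reaction energy of -38.1 kcal/mol at PBE0-D3(BJ)/def2-SVP//B3LYP-D3(BJ)/def2-SVP in the gas phase, in electronic energy, between the reactant and the product, each at its lowest located minimum. This column closes with a reaction energy of -36.8 kcal/mol at PBE0-D3(BJ)/def2-TZVP//B3LYP-D3(BJ)/def2-SVP in the gas phase, in electronic energy, between the reactant and the product, each at its lowest located minimum.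

Now we return to the barriers and set each one against the geometry's own level. Taking the lines in the same order, with B3LYP-D3(BJ)/def2-SVP as the reference, M06-2X/6-31G(d)//B3LYP-D3(BJ)/def2-SVP gives a barrier, counted from the reactant at its lowest located minimum, that is 7.5 kcal/mol higher, in electronic energy in the gas phase. On the next line, with B3LYP-D3(BJ)/def2-SVP as the reference, M06-2X/6-311+G(d,p)//B3LYP-D3(BJ)/def2-SVP gives a barrier, counted from the reactant at its lowest located minimum, that is 7.7 kcal/mol higher, in electronic energy in the gas phase. Then, with B3LYP-D3(BJ)/def2-SVP as the reference, PBE0-D3(BJ)/def2-SVP//B3LYP-D3(BJ)/def2-SVP gives a barrier, counted from the reactant at its lowest located minimum, that is 3.4 kcal/mol higher, in electronic energy in the gas phase. And on the closing line, with B3LYP-D3(BJ)/def2-SVP as the reference, PBE0-D3(BJ)/def2-TZVP//B3LYP-D3(BJ)/def2-SVP gives a barrier, counted from the reactant at its lowest located minimum, that is 3.5 kcal/mol higher, in electronic energy in the gas phase.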